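The forecaster could see the drawn structures and which bonds change, and it could see no number of the calculation. The reaction as drawn is `N#Cc1ccc([N:7]=[N+:5]=[N-:4])cc1.C[Se][CH:8]=[CH2:6]>>C[Se][C@@H:8]1[N:7](c2ccc(C#N)cc2)[N:5]=[N:4][CH2:6]1`. As drawn, from left to right, this step is a 1,3-dipolar cycloaddition of an azide to an alkene. Partner A is `N#Cc1ccc([N:7]=[N+:5]=[N-:4])cc1`, which bears N4, N5 and N7, and partner B is `[CH2:6]=[CH:8][Se]C`, which bears C6 and C8.

On the azide, N7 carries the aryl ring, and that ring bears a cyano group at the para position. N5 sits in the middle of the azide with a formal positive charge, and N4 is its terminal nitrogen with a formal negative charge. In the alkene, C8 bears the methylselanyl group and C6 is the bare methylene end. Two bonds form, N7-C8 and N4-C6, and they close a five-membered ring in which N5 links N4 and N7. In the drawn product C8-C6 drops to a single bond and N7-N5 drops to a single bond. The selenium-bearing carbon thus ends up next to the aryl-bearing nitrogen, and C8 is drawn as a stereocentre.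

The forecaster reasoned that the cyano group should pull electron density out of the azide and lower its acceptor orbital. The methylselanyl group was expected to act as a strong donor that raises the donor orbital of the alkene. The forecaster argued that C6 should carry the larger orbital coefficient and the greater nucleophilicity. N4 was thought to be the electrophilic end of the azide. The forecaster concluded that the main interaction should run from the alkene into the azide. It judged that this pairing should narrow the frontier gap and bring the barrier below that of an unactivated alkene with an aryl azide. The loss of the alkene pi bond and the bending of the azide were expected to keep a real cost in the climb. N4-C6 was expected to be the advanced bond at the saddle point. The forecaster reasoned that N7-C8 should trail, because the substituted carbon would be reluctant to bond to the aryl-bearing nitrogen. The forecaster concluded that the transition state should be central on the path, since both forming bonds would still be far from their final values while the geometry would already be bent.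

The next question is how high the step climbs. Unless something else is named, an energy here is an electronic energy with zero-point energy at ωB97M-V/def2-TZVP on geometries from B3LYP-D3(BJ)/def2-SVP in the gas phase and a barrier is counted from the separated molecules. For this step the calculation gives a barrier of 20.1 kcal/mol in electronic energy with zero-point energy above the separated molecules at ωB97M-V/def2-TZVP//B3LYP-D3(BJ)/def2-SVP in the gas phase. The blind forecast of 16.5 kcal/mol for the barrier in electronic energy with zero-point energy above the separated molecules at ωB97M-V/def2-TZVP//B3LYP-D3(BJ)/def2-SVP in the gas phase was 3.6 kcal/mol too low. The overall balance of the step comes to a -28.4 kcal/mol reaction energy in electronic energy with zero-point energy between the separate, relaxed molecules of the two sides at ωB97M-V/def2-TZVP//B3LYP-D3(BJ)/def2-SVP in the gas phase. The path runs in one stage, and its saddle point has a single imaginary frequency of 360i cm-1.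

Now the geometry of that saddle point. The optimised structure has N7-C8 at 2.28 Å at the transition state. The forecast of 2.45 Å for N7-C8 was 0.17 Å too long. At the other end of the azide the structure shows N4-C6 at 2.03 Å. The forecast of 2.10 Å for N4-C6 was 0.07 Å too long, which counts as a hit. For scale, the ring in the product has N7-C8 at 1.45 Å at the product end of the path and N4-C6 at 1.47 Å.

What remains is how far the bonds have come. Charges are IAO charges and bond orders are Wiberg bond orders in the IAO basis, at B3LYP-D3(BJ)/def2-SVP. The saddle point shows a bond order of 0.25 for N7-C8 at the transition state and a bond order of 0.43 for N4-C6. The bonds already present in the partners carry a bond order of 1.36 for N7-N5, a bond order of 1.50 for C8-C6 and a bond order of 2.06 for N5-N4. As a share of the whole change, N7-C8 has made 26% of its change in bond order, and N4-C6 has made 43% of its change in bond order. Of the stretching of the two forming bonds in the imaginary mode, N4-C6 makes up 67%. Between the two molecules, partner A has taken up 0.16 e of charge at the transition state. The two forming bonds have made 34% of their change in bond order on average at the transition state. The blind forecast that the transition state would be central does not hold: the transition state is early.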